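The diene `[CH2:3]=[C:4](C)[C:6](=[CH2:2])CC` carries its two alkyl groups on its internal carbons: a methyl group on C4 and an ethyl group on C6. Its end carbons are bare methylene ends, C3 beside C4 and C2 beside C6. The partner is formaldehyde, `[CH2:9]=[O:7]`, with its double bond between C9 and O7. Two rival paths start from these two molecules, and they differ in which end carbon meets C9.

Path 2 runs `CC[C:6]([C:4](C)=[CH2:3])=[CH2:2].[CH2:9]=[O:7]>>CC[C:6]1=[C:4](C)[CH2:3][O:7][CH2:9][CH2:2]1`. In it, C2-C9 forms and C3-O7 forms. Path 1 runs `CC[C:6]([C:4](C)=[CH2:3])=[CH2:2].[CH2:9]=[O:7]>>CC[C:6]1=[C:4](C)[CH2:3][CH2:9][O:7][CH2:2]1`. There, C3-C9 forms and C2-O7 forms. In both paths, C9-O7 drops to a single bond, as do C2-C6 and C3-C4, and C4-C6 rises to a double bond. The products, `CCC1=C(C)COCC1` and `CCC1=C(C)CCOC1`, are six-membered rings, each holding one oxygen atom and a ring double bond that bears the methyl and ethyl groups.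

From the structures, both alkyl groups should raise the electron density on the adjacent end carbon a little. The ethyl group should be marginally the better donor, and C2 should carry a slightly larger share of the highest occupied orbital of the diene. The empty orbital of formaldehyde should be concentrated on carbon, and the carbon-carbon bond should form ahead of the carbon-oxygen bond. The forecaster reasoned that this would give path 2 a small electronic advantage. The forecaster argued that the ethyl group would also take up more room than the methyl group. The forecaster reasoned that the carbon-carbon contact would suffer more from a neighbouring group than the carbon-oxygen contact would. Placing that contact beside the ethyl group in path 2 should cost a little, and that cost should roughly cancel the electronic advantage. The forecaster judged that both effects would be weak, and that the two barriers would be about the same.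

Unless something else is named, an energy here is an electronic energy at ωB97M-V/def2-TZVP on geometries from B3LYP-D3(BJ)/def2-SVP in the gas phase, and a barrier is counted from the separated molecules. For the two barriers: the blind forecast that the two barriers would come out about the same holds: the barrier in electronic energy above the separated molecules at ωB97M-V/def2-TZVP//B3LYP-D3(BJ)/def2-SVP in the gas phase on path 2, 22.6 kcal/mol, and that on path 1, 22.3 kcal/mol, are about the same.

Each transition state can now be taken in turn. Bond orders are Wiberg bond orders in the IAO basis and charges are IAO charges, at B3LYP-D3(BJ)/def2-SVP. C2-C9 has covered 49% of the way to its product bond order at the transition state of path 2, and C3-O7 has covered 32% of the way to its product bond order. Between the two new bonds of this path, C2-C9 is further along than C3-O7 at the transition state of path 2. In the other orientation, C3-C9 has covered 48% of the way to its product bond order at the transition state of path 1, and C2-O7 has covered 32% of the way to its product bond order. The same pair of bonds gives a parallel statement here: at the transition state of path 1, C3-C9 is further along than C2-O7. As for the place of the saddle point on each path, the transition state is central in both paths.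

Next come the charges on the end carbons of the diene. Path 2 places on the end carbon bound for C9 a charge of -0.29 e on C2 at the transition state of path 2, and on the end carbon bound for O7 a charge of -0.15 e on C3. Path 1 places on the end carbon bound for C9 a charge of -0.28 e on C3 at the transition state of path 1, and on the end carbon bound for O7 a charge of -0.14 e on C2. For the two atoms of formaldehyde, the two paths are about the same in the charge on C9 and the charge on O7, all at the transition state.

Set side by side, the barrier in electronic energy above the separated molecules at ωB97M-V/def2-TZVP//B3LYP-D3(BJ)/def2-SVP in the gas phase of path 1 and that of path 2 lie 0.3 kcal/mol apart, which counts as about the same. Path 1 and path 2 lie too close to name a winner. A second pair of barriers can be set beside the first. The barrier in electronic energy above the separated molecules at B3LYP-D3(BJ)/def2-SVP in the gas phase on path 2, 16.7 kcal/mol, and that on path 1, 16.0 kcal/mol, are about the same. What remains is the energy of the two products. The reaction energy in electronic energy between the separate, relaxed molecules of the two sides at ωB97M-V/def2-TZVP//B3LYP-D3(BJ)/def2-SVP in the gas phase on path 2, -32.4 kcal/mol, and that on path 1, -32.5 kcal/mol, are about the same.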